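Question: how does `Cc1nc(=O)on1C` rearrange to `CN1OC1(C)N=C=O`, where on the path does the transition state lie, and how high is the barrier?

The labelled reaction is `C[c:4]1[n:9][c:1](=O)[o:7][n:2]1C>>C[C:4]1([N:9]=[C:1]=O)[O:7][N:2]1C`. The reactant is a ring of five atoms: C4, N9, C1, O7 and N2. C4 carries a methyl group and sits between N9 and N2. N2 carries the other methyl group and is bonded to O7. C1 carries an exocyclic oxygen and sits between N9 and O7. In the product, C4, O7 and N2 make a ring of three atoms, and C4 still holds its methyl group. N9 and C1 now hang from C4 as an isocyanate group.

Comparing the two drawings gives the bond changes. C4-O7 forms. C1-O7 breaks. O7 thus moves from C1 to C4 while it stays bonded to N2. The reacting atoms C4, N9, C1 and O7 form a ring of four atoms at the transition state.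

Three questions are open. Where do the two bonds to O7 stand at points along the path? Where does the transition state lie? How high is the barrier?

Two conventions come before any number. For what describes the bonds, the charges are IAO charges and the bond orders are of Wiberg's kind, in the IAO basis. For the energies, unless something else is named, an energy here is an electronic energy at B3LYP-D3(BJ)/def2-SVP in the gas phase, and a barrier is counted from the minimum at the reactant end of the path.

The walk begins near the reactant end of the stretch, and the thing to look at is O7 and its distances to C1 and C4. The calculation finds that at 5% of the stretch of the path in which the bonds change the electronic energy at B3LYP-D3(BJ)/def2-SVP in the gas phase is 48.5 kcal/mol above the minimum at the reactant end of the path, with C4-O7 at 2.10 Å (bond order 0.03), C1-O7 at 1.65 Å (0.73).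

The next thing to look at is the same pair of distances in the middle of the stretch. The calculation finds that at 50% of that stretch the energy is 66.4 kcal/mol, with C4-O7 at 1.84 Å (bond order 0.44), C1-O7 at 2.02 Å (0.30).

How are the bond changes spread over the path? According to the calculation, along the path the bonds change in one stage.

Where is the saddle point? The calculation finds that the transition state comes at 45% of the stretch of the path in which the bonds change, and judged by how far the bond changes have come, the transition state is central.

Which of the two bonds to O7 has come further there? The calculation finds that C1-O7 is further along than C4-O7 at the transition state.

What remains is the height of the barrier. For this step the calculation gives a barrier in electronic energy above the minimum at the reactant end of the path at B3LYP-D3(BJ)/def2-SVP in the gas phase that comes to 66.7 kcal/mol. On the same geometries the calculation gives a barrier in electronic energy above the minimum at the reactant end of the path at ωB97M-V/def2-TZVP//B3LYP-D3(BJ)/def2-SVP in the gas phase that comes to 66.6 kcal/mol.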